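`NC[CH:3](C[CH:8]=[O:2])[OH:6]`

Six atoms carry every change in this step: C3, H3, C8, O2, H6 and O6, which close to a ring of six atoms at the saddle point. The reaction is `NC[CH:3](C[CH:8]=[O:2])[OH:6]>>NC[C:3](C[CH2:8][OH:2])=[O:6]`. In the reactant `NC[CH:3]([OH:6])C[CH:8]=[O:2]`, C3 holds the hydrogen H3 and the hydroxyl oxygen O6, and O6 holds H6. One methylene group lies between C3 and the aldehyde carbon C8, whose oxygen is O2. In the product `NC[C:3](=[O:6])C[CH2:8][OH:2]` the two functions have changed places. C3-H3 breaks and C8-H3 forms, which moves one hydrogen from carbon to carbon. O6-H6 breaks and O2-H6 forms, which moves the other hydrogen from oxygen to oxygen. C3-O6 rises to a double bond, and C8-O2 drops to a single bond. The aminomethyl group on C3 takes no part in any of this. An alcohol and an aldehyde stand on one side of the arrow, a ketone and an alcohol on the other.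

The saddle point and the minima on both sides of it were optimised at B3LYP-D3(BJ)/def2-SVP in the gas phase, and every other level enters as a single point on those geometries. What this case can show is therefore limited to one saddle point seen at four levels. Two questions are open. What does the dispersion term do to the barrier? What does each of the other levels do to it? For the energies one convention applies: barriers are counted from the minimum at the reactant end of the path; unless something else is named they are given in electronic energy, in the gas phase, at B3LYP-D3(BJ)/def2-SVP.

On the dispersion term, at B3LYP-D3(BJ)/def2-SVP, in electronic energy, the D3(BJ) dispersion term moves the barrier, counted from the minimum at the reactant end of the path, by 0.0 kcal/mol, which counts as about the same. Two levels remain to be asked about. Set against B3LYP-D3(BJ)/def2-SVP, M06-2X/def2-TZVP//B3LYP-D3(BJ)/def2-SVP raises the barrier, counted from the minimum at the reactant end of the path, by 2.3 kcal/mol, both in electronic energy in the gas phase. Set against B3LYP-D3(BJ)/def2-SVP, ωB97M-V/def2-TZVP//B3LYP-D3(BJ)/def2-SVP raises the barrier, counted from the minimum at the reactant end of the path, by 2.3 kcal/mol, both in electronic energy in the gas phase.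

How high, then, is the barrier itself at each level? Taken in the same order of levels, with the saddle point and the minima on both sides kept as optimised at B3LYP-D3(BJ)/def2-SVP, the barrier in electronic energy above the minimum at the reactant end of the path in the gas phase comes to 53.9 kcal/mol at B3LYP-D3(BJ)/def2-SVP, 53.9 kcal/mol at B3LYP/def2-SVP, 56.2 kcal/mol at M06-2X/def2-TZVP and 56.2 kcal/mol at ωB97M-V/def2-TZVP.

There remains the energy balance between the two ends of the path, for which the same four levels are available. The optimisation level yields a -1.2 kcal/mol reaction energy in electronic energy between the minima at the two ends of the path at B3LYP-D3(BJ)/def2-SVP in the gas phase. With the dispersion term left out, the result is a -1.5 kcal/mol reaction energy in electronic energy between the minima at the two ends of the path at B3LYP/def2-SVP//B3LYP-D3(BJ)/def2-SVP in the gas phase. The third level returns a -1.7 kcal/mol reaction energy in electronic energy between the minima at the two ends of the path at M06-2X/def2-TZVP//B3LYP-D3(BJ)/def2-SVP in the gas phase. The fourth level has a -1.6 kcal/mol reaction energy in electronic energy between the minima at the two ends of the path at ωB97M-V/def2-TZVP//B3LYP-D3(BJ)/def2-SVP in the gas phase.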